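What has to be made and broken in `C/[N:9]=[CH:1]/[CH:8]=[CH:7]\[O:6][C:4](=O)c1ccccc1Cl>>C[N:9](/[CH:1]=[CH:8]\[CH:7]=[O:6])[C:4](=O)c1ccccc1Cl`, and what else changes along the way?

N9-C4 has to form and O6-C4 has to break. As drawn, from left to right, this step is a 1,5-shift of an acyl group from oxygen to nitrogen.

Take the reactant atom by atom. N9 is an imine nitrogen: it carries a methyl group and is double-bonded to C1, with the methyl group and C8 on opposite sides of that double bond. C1 bears one hydrogen and is joined to C8 by a single bond. C8 and C7 each bear one hydrogen and share a double bond, with C1 and O6 on the same side of it. O6 is the single-bonded oxygen of an ester and links C7 to C4. C4 is the carbonyl carbon of that ester. Besides O6, it bears its own carbonyl oxygen, which has no label, and a benzene ring with a chlorine on the ring carbon next to the one joined to C4.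

N9 and O6 are the two ends of a chain of five atoms: N9, C1, C8, C7, O6. The acyl group on O6 ends up on N9, and the bonds of the chain change with it. N9-C1 drops to a single bond, C1-C8 rises to a double bond, C8-C7 drops to a single bond and C7-O6 rises to a double bond.

What is new in the product is an amide and an aldehyde. N9 now bears the methyl group, C1 and C4, while O6 is the aldehyde oxygen on C7. N9 and C7 stand on the same side of the new double bond between C1 and C8.

Geometries from B3LYP-D3(BJ)/def2-SVP; on them electronic energies in the gas phase, barriers from the reactant at its lowest located minimum. At M06-2X/def2-TZVP this step's barrier is 11.9 kcal/mol, at ωB97M-V/def2-TZVP 11.1 kcal/mol: a move by -0.8 kcal/mol. Over 96 steps of the class, computed alike, that change has a median of -0.8 kcal/mol; its middle eight tenths run from -1.8 kcal/mol to -0.5 kcal/mol: this step lies inside that span. What to allow for on a next step of this class computed alike: 1.0 kcal/mol around the barrier at M06-2X/def2-TZVP with the class's median added, as in eight of ten or more of these steps. For this step too the sum came within the allowance: 11.1 kcal/mol, 0.0 kcal/mol from its barrier at ωB97M-V/def2-TZVP; taken as it is, the barrier at M06-2X/def2-TZVP misses that at ωB97M-V/def2-TZVP by 0.8 kcal/mol; this step is itself among the 96 steps counted.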